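Notes for later. Groups at the reacting atoms, as drawn in `C[C:5](=[O:7])[C:3](c1ccccn1)=[C:4]=[O:2].CO[C:6]#[CH:1]>>CO[c:6]1[c:4](=[O:2])[c:3](-c2ccccn2)[c:5](C)[o:7][cH:1]1`: C3 carries a pyridine ring, joined through the ring carbon next to the nitrogen, and an acetyl group made up of C5, O7 and a methyl group; on the alkyne, C6 carries a methoxy group and C1 carries a hydrogen. The step drawn here, read from left to right, is a [4+2] cycloaddition of an alpha-oxoketene with an alkyne to a 4H-pyran-4-one.

The ketene, `C[C:5](=[O:7])[C:3](=[C:4]=[O:2])c1ccccn1`, has C3 double-bonded to C4 and C4 double-bonded to O2, so C4 is the central carbon of the ketene unit. C3 bears no hydrogen, and it holds the acetyl group through the C5-C3 single bond. C5 bears the methyl group and the double bond to O7. Read along the molecule, O7, C5, C3 and C4 make a chain of four atoms with a double bond at each end and a single bond in the middle.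

The alkyne, `[CH:1]#[C:6]OC`, has C6 triple-bonded to C1, and C1 is the terminal carbon. The pyridine ring and the methoxy group change none of their bonds as drawn.

Two bonds form between the molecules. O7-C1 joins the acetyl oxygen to the terminal alkyne carbon, and C4-C6 joins the central ketene carbon to the alkyne carbon that bears the methoxy group. Along the chain, O7-C5 drops to a single bond, C5-C3 rises to a double bond and C3-C4 drops to a single bond. In the alkyne unit, C1-C6 drops from a triple to a double bond.

The product, `CO[c:6]1[cH:1][o:7][c:5](C)[c:3](-c2ccccn2)[c:4]1=[O:2]`, has one new six-membered ring of five carbons and one oxygen. O7 is the ring oxygen between C1 and C5, C1 still bears its hydrogen, C6 its methoxy group, and C4 now stands between C3 and C6 with O2 as the ring carbonyl.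

In this class two molecules meet at the saddle point; level, geometries and harmonic frequencies: B3LYP-D3(BJ)/def2-SVP, gas phase; both barriers count from the separated molecules. The energy that vibrations keep at absolute zero, the zero-point energy, differs between starting point and saddle point: that difference is added. This reaction's barrier: 21.9 kcal/mol in electronic energy, 22.6 kcal/mol with zero-point energy; the correction is +0.7 kcal/mol. In the 239 reactions counted for this class the median correction is +1.0 kcal/mol, four in five from +0.7 kcal/mol to +1.3 kcal/mol. For a further reaction of the class: its electronic barrier plus 1.0 kcal/mol, margin 0.3 kcal/mol: enough in at least four of five counted reactions. Here: 21.9 kcal/mol plus 1.0 kcal/mol makes 22.9 kcal/mol, against 22.6 kcal/mol computed: 0.3 kcal/mol apart, inside the margin.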